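In the reaction as drawn, `COC(=O)[C:5]1=[C:2](C(F)F)[C@@H:3]2[CH:4]=[CH:11][C@H:1]1[CH2:8][CH2:10]2>>COC(=O)[c:5]1[c:2](C(F)F)[cH:3][cH:4][cH:11][cH:1]1.[CH2:8]=[CH2:10]`, a methyl ester sits on C5 and a difluoromethyl group on C2, and a double bond joins these two carbons. The step drawn here, read from left to right, is a retro-Diels-Alder loss of an alkene from a bicyclooctadiene to an arene.

The reactant is a bicyclic diene. Its two bridgehead carbons, C1 and C3, each carry one hydrogen and are linked by three two-carbon bridges. One bridge is C2-C5, the double bond that bears the two groups. The second is C4-C11, a double bond whose carbons each carry one hydrogen. The third is C8-C10, a single bond between two methylene carbons. C1 is bonded to C5, C11 and C8, which places the ester-bearing carbon next to this bridgehead. C3 is bonded to C2, C4 and C10, which places the carbon with the difluoromethyl group next to the other bridgehead.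

Two bonds break: C3-C10 and C1-C8. Each joins a bridgehead carbon to a methylene carbon. C8-C10 rises to a double bond, and this pair of carbons makes up ethene, one of the two products. The other product is a methyl benzoate whose benzene ring consists of C1, C2, C3, C4, C5 and C11, with the ester on C5 and the difluoromethyl group on the adjacent C2. C2-C3, C3-C4, C1-C5 and C1-C11, drawn single in the reactant, gain double-bond character in that ring. C2-C5 and C4-C11, drawn double in the reactant, become ring bonds of the benzene.

The comparison is of electronic energies in the gas phase; reaction energies are differences between the separate, relaxed molecules of the two sides; both levels are run on one set of geometries, from B3LYP-D3(BJ)/def2-SVP. This step's reaction energy reads 2.5 kcal/mol at B3LYP-D3(BJ)/def2-SVP and -3.8 kcal/mol at B3LYP-D3(BJ)/def2-TZVP: the reaction energy shifts by -6.3 kcal/mol; so the reaction energy changes sign with the level. In this class, with 149 steps counted, the same change of level shifts the reaction energy by -6.1 kcal/mol in the median, by -6.6 kcal/mol to -5.8 kcal/mol in eight of ten; this step, one of those counted, lies inside that span. As to a further step of the class, take 6.1 kcal/mol off its reaction energy at B3LYP-D3(BJ)/def2-SVP to estimate the one at B3LYP-D3(BJ)/def2-TZVP, usually to within 0.5 kcal/mol, that span's farthest reach from its median; what the margin covers is the shift's spread among the counted steps, not the error of either level. Worked on this step, 2.5 kcal/mol less 6.1 kcal/mol makes -3.6 kcal/mol, where B3LYP-D3(BJ)/def2-TZVP gives -3.8 kcal/mol, 0.2 kcal/mol away, inside the margin.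

How often such an estimate holds was counted on some computed cases of the class; for further cases it may hold less often.

This step's reaction energy is better taken from ωB97M-V/def2-TZVP, which on the same geometries gives +5.5 kcal/mol. In electronic energy the step is therefore uphill, not downhill.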